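`Clc1cccc(/[CH:6]=[S+:7]/[O-:8])c1.C[C:2]#[C:9]C=O`

I start with what sits on the reacting atoms. C6 carries one hydrogen and a chlorophenyl ring, with the chlorine meta. S7 stands between C6 and O8, with the formal plus on S7 and the formal minus on O8. C2 carries a methyl group. C9 carries the aldehyde group. C2 and C9 share the triple bond.

I write the step out: `Clc1cccc(/[CH:6]=[S+:7]/[O-:8])c1.C[C:2]#[C:9]C=O>>C[C:2]1=[C:9](C=O)[O:8][S:7][C@H:6]1c1cccc(Cl)c1`.

As drawn, from left to right, this step is a 1,3-dipolar cycloaddition of a sulfine (a thiocarbonyl oxide) to an alkyne.

Two bonds must form: C6-C2 and O8-C9. C6-S7 drops to a single bond. C2-C9 is triple on the left and double on the right. The product ring holds five atoms: C2, C9, O8, S7 and C6.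

Next, the reasoning of the blind forecast. The forecaster reasoned that the aldehyde would make the alkyne a good partner. It reasoned that oxygen on C9 would run against a charge-controlled attack. The transition state should then gain less from polarization. The forecaster expected the alkyne to bend. It thought the aryl group would stabilise the dipole and that this conjugation would be partly given up at the transition state. It concluded that the barrier would stay accessible.

The forecaster reasoned that two strong new bonds would replace two pi bonds. It expected the new ring to cost little. It expected the ring alkene to gain from conjugation with the aldehyde. The forecaster judged that the weak sulfur-oxygen bond would remain. It concluded that the step would run downhill but fall short of an all-carbon cycloaddition.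

Now I need energies. Energies are given in electronic energy at ωB97M-V/def2-TZVP//B3LYP-D3(BJ)/def2-SVP in the gas phase, unless something else is named, and a barrier is counted from the separated molecules.

The saddle point has a barrier in electronic energy above the separated molecules at ωB97M-V/def2-TZVP//B3LYP-D3(BJ)/def2-SVP in the gas phase that comes to 18.1 kcal/mol.

The blind forecast of 20.0 kcal/mol for the barrier in electronic energy above the separated molecules at ωB97M-V/def2-TZVP//B3LYP-D3(BJ)/def2-SVP in the gas phase came out 1.9 kcal/mol too high, which counts as a hit.

I keep the geometries and change the level. On the geometries optimised at B3LYP-D3(BJ)/def2-SVP, the saddle point's and those of the minima on both sides, the barrier in electronic energy above the separated molecules in the gas phase comes to 8.4 kcal/mol at B3LYP-D3(BJ)/def2-SVP, 13.0 kcal/mol at M06-2X/6-311+G(d,p), 7.7 kcal/mol at PBE0-D3(BJ)/def2-SVP and 18.1 kcal/mol at ωB97M-V/def2-TZVP.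

I take each shift in turn. Set against B3LYP-D3(BJ)/def2-SVP, M06-2X/6-311+G(d,p)//B3LYP-D3(BJ)/def2-SVP raises the barrier, counted from the separated molecules, by 4.6 kcal/mol, both in electronic energy in the gas phase. Set against B3LYP-D3(BJ)/def2-SVP, PBE0-D3(BJ)/def2-SVP//B3LYP-D3(BJ)/def2-SVP moves the barrier, counted from the separated molecules, by 0.7 kcal/mol, which counts as about the same, both in electronic energy in the gas phase.

I add the continuum media last. Going from the gas phase to a conductor-like polarizable continuum model of acetonitrile at B3LYP-D3(BJ)/def2-SVP, in electronic energy, raises the barrier, counted from the separated molecules, by 2.4 kcal/mol. Going from the gas phase to the SMD (solvation model based on density) continuum model of acetonitrile at B3LYP-D3(BJ)/def2-SVP, in electronic energy, raises the barrier, counted from the separated molecules, by 2.2 kcal/mol. Going from the gas phase to a conductor-like polarizable continuum model of toluene at B3LYP-D3(BJ)/def2-SVP, in electronic energy, raises the barrier, counted from the separated molecules, by 1.4 kcal/mol. Going from the gas phase to the SMD (solvation model based on density) continuum model of toluene at B3LYP-D3(BJ)/def2-SVP, in electronic energy, raises the barrier, counted from the separated molecules, by 1.8 kcal/mol.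

Now I go to where the step leads. The path has a -47.8 kcal/mol reaction energy in electronic energy between the minima at the two ends of the path at ωB97M-V/def2-TZVP//B3LYP-D3(BJ)/def2-SVP in the gas phase. The same path has a -55.5 kcal/mol reaction energy in electronic energy between the minima at the two ends of the path at B3LYP-D3(BJ)/def2-SVP in the gas phase. The two sides have a -52.7 kcal/mol reaction energy in electronic energy between the separate, relaxed molecules of the two sides at ωB97M-V/def2-TZVP//B3LYP-D3(BJ)/def2-SVP in the gas phase.

The blind forecast of -38.0 kcal/mol for the reaction energy in electronic energy between the separate, relaxed molecules of the two sides at ωB97M-V/def2-TZVP//B3LYP-D3(BJ)/def2-SVP in the gas phase came out 14.7 kcal/mol too high.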